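On seeing the two structures, the forecaster thought of one thing before anything else: a hydrogen would have to be pulled off a plain saturated carbon. You can follow that thought yourself once the molecules are named. Partner A is `[CH4:3]`, which bears C3 and H3, and partner B is `[H]/[N:1]=[C:8](\C)[C:6]#[C:2]N`, which bears N1, C2, C6 and C8. The labelled reaction is `[H]/[N:1]=[C:8](\C)[C:6]#[C:2]N.[CH4:3]>>C[C:8](=[C:6]=[C:2](N)[CH3:3])[NH2:1]`.

What must happen? Read it off the drawing. C3-H3 breaks, N1-H3 forms, and C3-C2 forms. The reacting atoms N1, C8, C6, C2, C3 and H3 close a ring of six atoms at the transition state, and the product is `CC(N)=C=C(C)N`.

Now the reasoning from the structures alone. The forecaster reasoned that the bond to be broken is strong and non-polar. It reasoned that the methyl carbon would have nothing to steady a partial charge while that bond stretches. The forecaster judged the hydrocarbon to be a poor giver of hydrogen to nitrogen and a poor nucleophile toward the alkyne carbon, so it expected both new contacts to be weak at the top. The forecaster argued that the amino group on C2 should make that carbon a reluctant taker of the incoming methyl carbon. Nitrogen, it thought, should receive the hydrogen somewhat more readily than a carbon would, but it expected this to repay only part of the cost. From all this the barrier was expected to be very high. As for the geometry, the forecaster pictured the old bond to hydrogen as considerably stretched, and it pictured the new one to nitrogen as developed yet incomplete. The look of the transition state was guessed to be central.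

So much for the structures; what does the calculation say? Take the geometry of the hydrogen transfer to begin with. How far has H3 left its carbon? The optimised saddle point has a C3-H3 distance of 1.58 Å at the transition state, set against a C3-H3 distance of 1.10 Å at the reactant end of the path. The blind forecast of 1.45 Å for C3-H3 at the transition state is 0.13 Å shorter than the calculated value and counts as a hit. And the other side of the same hydrogen? There the structure shows an N1-H3 distance of 1.17 Å, where the finished bond has an N1-H3 distance of 1.02 Å at the product end of the path. On this length, the blind forecast of 1.25 Å for N1-H3 at the transition state is 0.08 Å longer than the calculated value and counts as a hit. The remaining contact of the ring appears with a C3-C2 distance of 2.38 Å.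

How far along is each bond? A word on the measure comes in here: the bond orders are of Wiberg's kind, in the IAO basis and the charges are IAO charges. By that measure C3-H3 has made 67% of its change in bond order at the transition state, and N1-H3 has made 64% of its change in bond order. For the carbon-carbon contact, C3-C2 has made 28% of its change in bond order. You also get an overall figure: on average the three forming and breaking bonds stand at 53% of their change in bond order. Where does that place the saddle point? The blind forecast that the transition state would be central holds: this is a central transition state.

That leaves the height. You need the convention before any energy: unless something else is named, an energy here is an electronic energy at B3LYP-D3(BJ)/def2-SVP in the gas phase, and a barrier is counted from the complex of the two partners. What does each molecule pay to reach its shape at the top? In this case the electronic distortion energy of partner A at B3LYP-D3(BJ)/def2-SVP in the gas phase, 50.3 kcal/mol, is larger than that of partner B, 30.1 kcal/mol. Against that cost stands an electronic interaction energy of -28.0 kcal/mol between the two distorted partners at the transition state at B3LYP-D3(BJ)/def2-SVP in the gas phase. The climb itself comes out as a barrier in electronic energy above the complex of the two partners at B3LYP-D3(BJ)/def2-SVP in the gas phase that comes to 56.1 kcal/mol. As to that height, the blind forecast of 55.0 kcal/mol for the barrier in electronic energy above the complex of the two partners at B3LYP-D3(BJ)/def2-SVP in the gas phase lies 1.1 kcal/mol under the calculated value and counts as a hit.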